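`O=[C:3]1C[CH:2]=[CH:6][CH2:4][NH:1]1`

Question: how high is the barrier, and what does the transition state look like, when H4 moves from C4 to the neighbouring N1 in the lactam `O=[C:3]1C[CH:2]=[CH:6][CH2:4][NH:1]1` to give `O=[C:3]1C[CH:2]=[CH:6][CH-:4][NH2+:1]1`?

The forecaster thought at once of a hydrogen that would have to bridge two directly bonded atoms. As drawn, C4-H4 breaks and N1-H4 forms inside one molecule, and the reacting atoms C4, N1 and H4 make a ring of three atoms. The forecaster reasoned that such a bent transfer should be costly. It reasoned that the alkene next to C4 could take up some of the negative charge growing there, and that this would help only slightly. The forecaster argued that the lone pair on N1 would already be shared with the carbonyl group at C3, so that putting a hydrogen on N1 should break that conjugation. The forecaster pictured a product with a carbanion and an ammonium centre side by side, and it expected this product to lie high above the neutral ring. The forecaster concluded that the saddle point should therefore stand close to the product in geometry. It expected the bond from carbon to hydrogen to be stretched there and the bond from nitrogen to hydrogen to be the one closer to its final length. On the energy, the forecaster expected a very costly step.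

Now the calculation, geometry to begin with. The starting ring has C4-H4 at 1.11 Å at the reactant end of the path, and the product has N1-H4 at 1.03 Å at the product end of the path. At the saddle point the calculation gives N1-H4 at 1.13 Å and C4-H4 at 1.49 Å at the transition state, with a single imaginary frequency of 1365i cm-1. As for the course of the path, the path has a single stage.

For the electronic side, bond orders are Wiberg bond orders in the IAO basis and charges are IAO charges, at B3LYP-D3(BJ)/def2-SVP. The calculation gives a bond order of 0.57 for N1-H4 at the transition state and a bond order of 0.28 for C4-H4. By the same count, the two forming and breaking bonds have made 68% of their change in bond order on average. The charges speak to the carbanion picture: the calculation finds C4 with a charge of -0.13 e at the reactant end of the path and then C4 with a charge of -0.34 e at the transition state. The neighbouring bond toward the alkene is found with a bond order of 1.25 for C6-C4, and the amide bond with a bond order of 1.00 for C3-N1.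

Then the energies: energies are given in electronic energy at ωB97M-V/def2-TZVP//B3LYP-D3(BJ)/def2-SVP in the gas phase, unless something else is named, and a barrier is counted from the minimum at the reactant end of the path. The calculation gives a reaction energy of 68.0 kcal/mol in electronic energy between the minima at the two ends of the path at ωB97M-V/def2-TZVP//B3LYP-D3(BJ)/def2-SVP in the gas phase. For the climb to the saddle point, on this one geometry the barrier in electronic energy above the minimum at the reactant end of the path in the gas phase comes to 83.2 kcal/mol at B3LYP-D3(BJ)/def2-SVP, 84.2 kcal/mol at M06-2X/def2-TZVP and 84.2 kcal/mol at ωB97M-V/def2-TZVP.

The verdicts follow, guess by guess. On where the saddle point stands: the blind forecast that the transition state would be late holds: this is a late transition state. On the bond to nitrogen: the blind forecast of 1.25 Å for N1-H4 at the transition state came out 0.12 Å too long, which counts as a hit. On the bond to carbon: the forecast of 1.45 Å for C4-H4 came out 0.04 Å too short, which counts as a hit. On the energy: the blind forecast of 75.0 kcal/mol for the barrier in electronic energy above the minimum at the reactant end of the path at ωB97M-V/def2-TZVP//B3LYP-D3(BJ)/def2-SVP in the gas phase came out 9.2 kcal/mol too low.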